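Read as drawn, the two partners are small. The dipole `[CH:8]#[N+:3][NH-:7]` is a chain of three atoms: C8 bears one hydrogen, N3 in the middle carries the formal positive charge, and N7 at the other end bears one hydrogen and the formal negative charge. The alkene `C[C:9](C#N)=[CH2:1]` has two unlike ends. C9 carries both a methyl group and a cyano group, whereas C1 is a plain methylene carbon.

The fork lies in how the chain is laid across the double bond. In the substituted carbon at nitrogen path, `[CH:8]#[N+:3][NH-:7].C[C:9](C#N)=[CH2:1]>>C[C@@:9]1(C#N)[NH:7][N:3]=[CH:8][CH2:1]1`, C8-C1 forms and N7-C9 forms, giving `C[C@]1(C#N)CC=NN1`. In the substituted carbon at carbon path, `[CH:8]#[N+:3][NH-:7].C[C:9](C#N)=[CH2:1]>>C[C@:9]1(C#N)[CH:8]=[N:3][NH:7][CH2:1]1`, C8-C9 forms and N7-C1 forms, giving `C[C@:9]1(C#N)[CH:8]=[N:3][NH:7][CH2:1]1`. Each product is a five-membered ring holding both nitrogen atoms. In each path C9 ends as a carbon with four non-hydrogen neighbours. In both, the alkene bond between C1 and C9 drops to a single bond, and the triple bond between C8 and N3 drops to a double bond.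

From the structures alone, the forecaster reasoned along two lines. The forecaster thought that the cyano group should leave the alkene short of electrons, so that the dipole would act as the giving partner. It reasoned that the giving end of the dipole should be its carbon terminus, and that the receiving site of the alkene should be the methylene carbon. To the forecaster, pairing these two sites would leave the nitrogen end to bond to the substituted carbon. The forecaster argued that space should point the same way, since the nitrogen end would need less room at the substituted carbon than the carbon end would. The forecaster expected that the path with the substituted carbon next to nitrogen would have the lower barrier. The separation between the two was expected to be clear but not very large.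

A convention for the energies comes next: barriers are counted from the separated molecules; unless something else is named they are given in electronic energy, in the gas phase, at ωB97M-V/def2-TZVP//B3LYP-D3(BJ)/def2-SVP. On the ordering of the two barriers, the blind forecast that the substituted carbon at nitrogen path would have the lower barrier holds: the barrier in electronic energy above the separated molecules at ωB97M-V/def2-TZVP//B3LYP-D3(BJ)/def2-SVP in the gas phase on the substituted carbon at nitrogen path, 5.0 kcal/mol, is lower than that on the substituted carbon at carbon path, 7.5 kcal/mol. The blind forecast of 2.5 kcal/mol for the gap by which the substituted carbon at nitrogen path would lie below the other, both barriers taken in electronic energy above the separated molecules at ωB97M-V/def2-TZVP//B3LYP-D3(BJ)/def2-SVP in the gas phase, came out exactly right, which counts as a hit.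

The geometries of the two saddle points can now be followed in turn; in each, the reacting atoms form a ring of five atoms. The optimised structure has C8-C1 at 2.24 Å and N7-C9 at 2.50 Å at the transition state of the substituted carbon at nitrogen path. Its rival shows C8-C9 at 2.37 Å and N7-C1 at 2.26 Å at the transition state of the substituted carbon at carbon path. As for the position along the way, the transition state is early in both paths.

For the charges, by bond order is meant the Wiberg bond order in the IAO basis, by charge the IAO charge, at B3LYP-D3(BJ)/def2-SVP. On the dipole side, the two paths are about the same in the charge on C8 and the charge on N7, all at the transition state. The alkene carbons are the remaining atoms to inspect. With N7 on the substituted carbon, the calculation finds -0.27 e on C1 at the transition state of the substituted carbon at nitrogen path and -0.03 e on C9. With C8 on the substituted carbon, there is -0.05 e on C9 at the transition state of the substituted carbon at carbon path and -0.25 e on C1.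

The product side is a separate question, and there the reaction energy in electronic energy between the separate, relaxed molecules of the two sides at ωB97M-V/def2-TZVP//B3LYP-D3(BJ)/def2-SVP in the gas phase on the substituted carbon at carbon path, -64.3 kcal/mol, is higher than that on the substituted carbon at nitrogen path, -65.7 kcal/mol. At the level of the geometries themselves, the barrier in electronic energy above the separated molecules at B3LYP-D3(BJ)/def2-SVP in the gas phase on the substituted carbon at nitrogen path, 1.0 kcal/mol, is lower than that on the substituted carbon at carbon path, 4.6 kcal/mol.

What the two computed barriers show is limited to these two orientations. Between them, the barrier in electronic energy above the separated molecules at ωB97M-V/def2-TZVP//B3LYP-D3(BJ)/def2-SVP in the gas phase of the substituted carbon at carbon path lies 2.5 kcal/mol above that of the substituted carbon at nitrogen path. On that footing, the substituted carbon at nitrogen path is favoured over the substituted carbon at carbon path, of the paths computed.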